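`[cH:4]1[cH:2][n:7][n:1][cH:5][n:8]1.C[C:9](CO)=[CH2:11]`

On the alkene side of this reaction, C9 carries a methyl group and a hydroxymethyl group, while C11 is a plain methylene end: `[cH:4]1[cH:2][n:7][n:1][cH:5][n:8]1.C[C:9](CO)=[CH2:11]>>C[C@@:9]1(CO)[C@H:2]2[CH:4]=[N:8][C@H:5]([N:1]=[N:7]2)[CH2:11]1`. The ring of `[cH:4]1[cH:2][n:7][n:1][cH:5][n:8]1` has six atoms, three of them nitrogen. C5 sits between N1 and N8, and C2 sits between C4 and N7. Each ring carbon carries one hydrogen, and the ring has no other substituent. As drawn, from left to right, this step is a Diels-Alder reaction of an azine with an alkene.

Reading across the arrow, the two new bonds are C2-C9 and C5-C11. C9 ends up bonded to four carbons, and its methyl and hydroxymethyl groups stay where they were. C2 and C5 become the bridgeheads of a bridged ring system, linked by three bridges of two atoms each: N1 and N7, C9 and C11, C4 and N8. C9-C11 drops to a single bond. N1-N7 rises to a double bond, and so does C4-N8. C2-N7, N1-C5, C4-C2 and C5-N8 each drop to a single bond.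

From these structures one would expect the ring to take electron density from the alkene. The forecaster reasoned that the three ring nitrogens would bring this about. It reasoned that two flanking nitrogens would leave C5 the more electron-poor end of the ring. The forecaster assumed that C11 would be the more nucleophilic end of the alkene. It concluded that C11 should pair best with C5. The forecaster expected C5-C11 to change before C2-C9, and it thought that C2-C9 would lag as the bond to the fully substituted alkene carbon. The forecaster judged that an open zwitterion would be poorly stabilised, and it expected the second bond to form with no intermediate, along a path of a single stage. The forecaster reasoned that a weakly activated alkene and a ring with no withdrawing substituents would set the height of the barrier. It reasoned that an exothermic reaction with uneven bond formation would put the transition state centrally on the path.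

Now to the path itself. Energies are given in electronic energy at B3LYP-D3(BJ)/def2-SVP in the gas phase, unless something else is named, and a barrier is counted from the complex of the two partners. By bond order is meant the Wiberg bond order in the IAO basis. The gaps to watch are C2-C9 and C5-C11, the two places where the partners must join. At 3% of the stretch of the path in which the bonds change the electronic energy at B3LYP-D3(BJ)/def2-SVP in the gas phase is 10.7 kcal/mol above the complex of the two partners, with C2-C9 at 2.71 Å (bond order 0.04), C5-C11 at 2.56 Å (0.07).

How high is the top of the climb? The calculation finds a barrier in electronic energy above the complex of the two partners at B3LYP-D3(BJ)/def2-SVP in the gas phase that comes to 24.4 kcal/mol. Beside it stands a barrier in electronic energy above the complex of the two partners at ωB97M-V/def2-TZVP//B3LYP-D3(BJ)/def2-SVP in the gas phase that comes to 25.4 kcal/mol. On the height, the blind forecast of 26.0 kcal/mol for the barrier in electronic energy above the complex of the two partners at B3LYP-D3(BJ)/def2-SVP in the gas phase came out 1.6 kcal/mol too high, which counts as a hit.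

Where on the path does that top lie? The transition state comes at 53% of the stretch of the path in which the bonds change. For its position, the blind forecast that the transition state would be central holds: judged by how far the bond changes have come, the transition state is central.

And the shape of the path? The forecast that the path would run in one stage holds: the path has a single stage.

The forecast that C5-C11 would change before C2-C9 along the path has the numbers leaning in its favour: the gaps and bond orders put C5-C11 ahead, though not by enough on every measure for a firm call.

What do the two new bonds look like past the top? Here the gaps and the bond orders at C2-C9 and C5-C11 are again the things to read. At 97% of the stretch of the path in which the bonds change the electronic energy at B3LYP-D3(BJ)/def2-SVP in the gas phase is 1.0 kcal/mol above the complex of the two partners, with C2-C9 at 1.75 Å (bond order 0.82), C5-C11 at 1.61 Å (0.92). At 97% of that stretch the path is not yet at its end: the energy there lies 5.7 kcal/mol above the minimum at the product end of the path. The step comes out with a -4.7 kcal/mol reaction energy in electronic energy between the minima at the two ends of the path at B3LYP-D3(BJ)/def2-SVP in the gas phase. For steps of this kind the more reliable ωB97M-V/def2-TZVP puts the reaction energy about 6 kcal/mol lower than B3LYP-D3(BJ)/def2-SVP does, which would make it about -11 kcal/mol for this step.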